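`CC[C:4]#[CH:1].Cl[B:2](Cl)[Cl:8]>>CC/[C:4](=[CH:1]/[B:2](Cl)Cl)[Cl:8]`

`FC(F)(F)[C:4]#[CH:1].Cl[B:2](Cl)[Cl:8]>>FC(F)(F)/[C:4](=[CH:1]/[B:2](Cl)Cl)[Cl:8]`

The two reactions shown share their class: either one, taken from left to right as drawn, is a haloboration of an alkyne, boron and the halogen adding to one side over four centres.

Same in both: boron trichloride on the left-hand side, with B2 carrying three chlorines, one of them Cl8, and beside it a terminal alkyne, C1 being the end carbon with its hydrogen and C4 the inner carbon, joined to C1 by a triple bond. The right-hand side of each reaction is one molecule, an alkene: C1 now carries B2, which keeps two chlorines, and C4 carries Cl8.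

Bonds, once for both reactions: C1-B2 and C4-Cl8 are new, two bonds that the left-hand side does not have. B2-Cl8 is gone. C1-C4 is drawn as a triple bond on the left-hand side and as a double bond on the right-hand side.

The changed group is the substituent on C4: an ethyl group in the ethyl member, a trifluoromethyl group in the trifluoromethyl member. On the left-hand side it sits on the inner alkyne carbon. On the right-hand side it is on that same C4, which now also holds Cl8, so the group stands directly on an atom whose bonds change.

Both reaction energies are defined alike: the difference between the separate, relaxed molecules of the two sides, with the left-hand side subtracted; two reaction energies within 1.0 kcal/mol of each other are too close to call; otherwise the more negative one is named as the lower; the reaction energies compared are electronic ones, for the gas phase; structures are not part of the comparison: reactants and products are those optimised at B3LYP-D3(BJ)/def2-SVP for both levels.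

At B3LYP/def2-SVP the reaction energy of the ethyl member is -17.7 kcal/mol and that of the trifluoromethyl member -19.6 kcal/mol, so that the trifluoromethyl member lies 1.9 kcal/mol lower.

The ethyl member has a reaction energy of -23.6 kcal/mol at B3LYP-D3(BJ)/def2-SVP, the trifluoromethyl member one of -25.0 kcal/mol; the two differ by 1.4 kcal/mol, with the trifluoromethyl member the lower.

Subtracting the ethyl member's reaction energy from the trifluoromethyl member's gives the energy of a formal exchange: the trifluoromethyl member's reaction forwards, the ethyl member's backwards.

As the level changes, the ethyl member's reaction energy shifts by -5.9 kcal/mol, the trifluoromethyl member's by -5.4 kcal/mol; the difference reads -1.9 kcal/mol at B3LYP/def2-SVP and -1.4 kcal/mol at B3LYP-D3(BJ)/def2-SVP and so changes by 0.5 kcal/mol.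

For this class the count runs over 52 pairs, which draw on 61 reactions: a reaction energy shifts by 7.7 kcal/mol in the median, a difference by 0.5 kcal/mol (sizes only); eight in ten differences change by 1.5 kcal/mol at most; a lower member can be named at B3LYP/def2-SVP in 28 pairs: at B3LYP-D3(BJ)/def2-SVP the same member is lower in 24, the other in none, and the call is too close in 4; this pair is one of the pairs counted for the class.

Looking ahead to the next pair of this class, the difference at B3LYP/def2-SVP is kept as the estimate at B3LYP-D3(BJ)/def2-SVP, with 1.5 kcal/mol either way covering eight cases out of ten; the ranking is kept in 24 of 28 ranked pairs; for a single reaction energy the median shift is 7.7 kcal/mol: at least twice a difference's 0.5 kcal/mol; whether either level is right in itself, these counts do not say.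

For this pair the rule is off by 0.5 kcal/mol, a miss within the 1.5 kcal/mol that covers eight pairs in ten; at B3LYP/def2-SVP as at B3LYP-D3(BJ)/def2-SVP, the lower reaction energy belongs to the trifluoromethyl member.

How often such an estimate holds was counted on some computed cases of the class; for further cases it may hold less often.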